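`CC(C)([N+](=O)[O-])[C:9]#[CH:1].C[S:7][OH:6]>>CC(C)([N+](=O)[O-])[C:9](=[CH2:1])[S@@:7](C)=[O:6]`

`CC(C)(c1cccc(Cl)c1)[C:9]#[CH:1].C[S:7][OH:6]>>CC(C)(c1cccc(Cl)c1)[C:9](=[CH2:1])[S@@:7](C)=[O:6]`

Read from left to right, both reactions drawn here are of one class: each is a syn addition of a sulfenic acid to an alkyne over five centres, giving the vinyl sulfoxide.

The single change between the two structures is one group on the propargylic carbon of the alkyne: a nitro group in the nitro member, a 3-chlorophenyl ring in the 3-chlorophenyl member. That propargylic carbon also carries two methyl groups and is bonded to C9, the inner alkyne carbon. C1 is the terminal alkyne carbon, with its one hydrogen. The partner is the same small sulfenic acid in both reactions: a methyl group on S7, S7 bonded to O6, and O6 bonded to H6.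

The bond changes are shared by both members: C1-H6 forms, C9-S7 forms, O6-H6 breaks. C1-C9 is drawn triple in the alkyne and double in the product; S7-O6 is drawn single in the sulfenic acid and double in the product. O6 stays on S7, which ends up bonded to its methyl carbon, O6 and C9.

Now the position of the changed group. It stands on no atom that gains or loses a bond; it stands on the propargylic carbon, the neighbour of C9. In the nitro member the nitrogen is attached directly to that carbon. In the 3-chlorophenyl member a ring carbon is attached there, and the chlorine sits meta to that attachment point.

The products are the two vinyl sulfoxides: C1 is now a methylene end, and C9 carries S7 and the propargylic carbon.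

For either member a barrier is the height above the separated molecules; the geometries come from B3LYP-D3(BJ)/def2-SVP for both kinds of energy, the harmonic frequencies from the same level; no lower barrier is named where the two lie within 1.0 kcal/mol; the barriers are told at B3LYP-D3(BJ)/def2-SVP, in the gas phase, all of them; a free energy here means 298.15 K and an ideal gas at 1 atm for every molecule; at the saddle point the two molecules move as one: of two molecules' translation and rotation only one molecule's is left, and the free energy counts that loss where the electronic energy does not.

The barriers in electronic energy are 2.2 kcal/mol for the nitro member and 3.2 kcal/mol for the 3-chlorophenyl member: 1.0 kcal/mol apart, and so too close to call.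

In free energy one finds a barrier of 14.7 kcal/mol for the nitro member and of 15.8 kcal/mol for the 3-chlorophenyl member; the nitro member's is the lower by 1.1 kcal/mol.

The nitro member's barrier moves by +12.5 kcal/mol from electronic energy to free energy, the 3-chlorophenyl member's by +12.6 kcal/mol: the gap (the 3-chlorophenyl member's barrier less the nitro member's) goes from +1.0 kcal/mol to +1.1 kcal/mol and so moves by 0.1 kcal/mol.

Over 212 counted pairs, made of 169 reactions of this class, a barrier's move has a median size of 10.8 kcal/mol, a gap's move one of 0.3 kcal/mol, and eight of ten gaps move by no more than 0.7 kcal/mol; of the 99 pairs whose gap is called in electronic energy, the order is kept in free energy by 86, turned round by none and too close to call for 13; the count holds this pair too.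

As for a further pair of this class, carry the gap over from electronic energy to free energy unchanged and allow 0.7 kcal/mol, which covers eight cases of ten; a barrier by itself moves by 10.8 kcal/mol in the median, at least twice as far as a gap (0.3 kcal/mol); what is counted is how the change of the kind of energy carries through a pair, not the error of the harmonic treatment.

For this pair the gap's move is 0.1 kcal/mol: within the 0.7 kcal/mol of eight in ten; in electronic energy the two are too close to call; in free energy the nitro member has the lower barrier.

How often such an estimate holds was counted on some computed cases of the class; for further cases it may hold less often.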